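Here is the step as drawn, and I want you to read it with me: `[N-:9]=[N+:2]=[O:4].C[C:1]#[C:7]c1ccccc1Cl>>C[c:1]1[o:4][n:2][n:9][c:7]1-c1ccccc1Cl`. The step drawn here, read from left to right, is a 1,3-dipolar cycloaddition of nitrous oxide to an alkyne. What sits on the reacting atoms? Start with the alkyne. C1 carries a methyl group, and C7 carries an ortho-chlorophenyl group, a benzene ring with its chlorine on the ring carbon next to the point of attachment. Now the other molecule. You have a chain of three atoms, O4, N2 and N9, with nothing else attached. N2 in the middle bears the formal positive charge, N9 at one end bears the formal negative charge, and O4 at the other end is formally neutral. Which bonds change? The two ends of that chain join the two alkyne carbons: O4-C1 forms, and N9-C7 forms. Written with alternating single and double bonds, the product has C1-C7 as a double bond where the alkyne has a triple bond, and O4-N2 drops to a single bond. And what do you get? A neutral molecule with a five-membered ring, running C1, O4, N2, N9, C7. Each barrier stands above the separated molecules; no structure was relaxed in a solvent model: each such model acts on the gas-phase geometries as they are; the barriers told here are electronic energies, all at B3LYP-D3(BJ)/def2-SVP. From a conductor-like polarizable continuum model of acetonitrile to the SMD (solvation model based on density) continuum model of acetonitrile this step's barrier goes from 27.0 kcal/mol to 26.2 kcal/mol: the change of model shifts the barrier by -0.8 kcal/mol. With 99 steps of this class counted, a median shift of -1.1 kcal/mol is found, and a span of -1.2 kcal/mol to -0.7 kcal/mol for eight of ten; this step belongs to those counted and lies within that span. As for a further step of this class, its barrier in the conductor-like model of acetonitrile less 1.1 kcal/mol stands for the one in the SMD model of acetonitrile; the margin that goes with the estimate is 0.4 kcal/mol (so far does the span reach from its median); the margin is as wide as the shift scatters in the class and says nothing of a model's accuracy. On the present step 27.0 kcal/mol less 1.1 kcal/mol comes out at 25.9 kcal/mol, and the calculation in the SMD model of acetonitrile has 26.2 kcal/mol, and that leaves 0.3 kcal/mol, inside the margin; without the 1.1 kcal/mol of the rule the gap is 0.8 kcal/mol.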